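The question: how high is the barrier of the step `O=c1o[c:1](C(F)(F)F)[cH:9][cH:7][cH:4]1.CS[C:6]#[CH:5]>>CS[C:6]1=[CH:5][C@@:1]2(C(F)(F)F)OC(=O)[C@@H:4]1[CH:7]=[CH:9]2`, and what does that number depend on? C1 carries the trifluoromethyl group and the ring oxygen, and C4 stands next to the ring's carbonyl carbon. In the alkyne, C6 carries the methylthio group and C5 a hydrogen. The bonds C4-C6 and C1-C5 form, and in the product the ring oxygen and the carbonyl carbon bridge C1 and C4.

As drawn, from left to right, this step is a Diels-Alder reaction of a 2-pyrone with an alkyne.

From the structures alone, one would expect the trifluoromethyl group and the ester group to make the diene electron-poor. The methylthio group should enrich the alkyne, and that polar match should ease the barrier. The forecaster reasoned that the stiffness of an alkyne would work against this, and that giving up the delocalization of the ring would do the same. For the reaction energy, the forecaster reasoned that turning two pi bonds into two new single bonds would release much energy. It expected part of that gain to be spent on the lost delocalization and on building the bridged bicyclic product. The forecaster concluded that the step would be clearly downhill on balance.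

To put numbers on this, note that energies are given in electronic energy at ωB97M-V/def2-TZVP//B3LYP-D3(BJ)/def2-SVP in the gas phase, unless something else is named, and a barrier is counted from the separated molecules. The calculation gives a barrier in electronic energy above the separated molecules at ωB97M-V/def2-TZVP//B3LYP-D3(BJ)/def2-SVP in the gas phase that comes to 21.9 kcal/mol. The blind forecast of 23.0 kcal/mol for the barrier in electronic energy above the separated molecules at ωB97M-V/def2-TZVP//B3LYP-D3(BJ)/def2-SVP in the gas phase lies 1.1 kcal/mol over the calculated value and counts as a hit.

The first correction brings a barrier in electronic energy with zero-point energy above the separated molecules at ωB97M-V/def2-TZVP//B3LYP-D3(BJ)/def2-SVP in the gas phase that comes to 22.1 kcal/mol. Enthalpy comes next, with a barrier in enthalpy above the separated molecules at ωB97M-V/def2-TZVP//B3LYP-D3(BJ)/def2-SVP in the gas phase that comes to 21.8 kcal/mol. The saddle point then stands at a barrier in free energy (harmonic, 1 atm) above the separated molecules at ωB97M-V/def2-TZVP//B3LYP-D3(BJ)/def2-SVP in the gas phase that comes to 34.8 kcal/mol.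

The treatment of low modes after Grimme gives each vibration an entropy between that of a harmonic oscillator and that of a free rotor, closer to the rotor the softer the vibration, while zero-point energy and enthalpy stay harmonic. With that treatment the figure becomes a barrier in free energy (low modes after Grimme, 1 atm) above the separated molecules at ωB97M-V/def2-TZVP//B3LYP-D3(BJ)/def2-SVP in the gas phase that comes to 35.7 kcal/mol. The standard state is the last choice, and it brings a barrier in free energy (harmonic, 1 M) above the separated molecules at ωB97M-V/def2-TZVP//B3LYP-D3(BJ)/def2-SVP in the gas phase that comes to 32.9 kcal/mol. Its partner among the figures with treated low modes is a barrier in free energy (low modes after Grimme, 1 M) above the separated molecules at ωB97M-V/def2-TZVP//B3LYP-D3(BJ)/def2-SVP in the gas phase that comes to 33.8 kcal/mol.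

Now to where the step leads. The path closes with a -38.1 kcal/mol reaction energy in electronic energy between the minima at the two ends of the path at ωB97M-V/def2-TZVP//B3LYP-D3(BJ)/def2-SVP in the gas phase. Beside it stands a -33.1 kcal/mol reaction energy in electronic energy between the minima at the two ends of the path at B3LYP-D3(BJ)/def2-SVP in the gas phase. The two sides as separate molecules show a -44.8 kcal/mol reaction energy in electronic energy between the separate, relaxed molecules of the two sides at ωB97M-V/def2-TZVP//B3LYP-D3(BJ)/def2-SVP in the gas phase. The blind forecast of -24.0 kcal/mol for the reaction energy in electronic energy between the separate, relaxed molecules of the two sides at ωB97M-V/def2-TZVP//B3LYP-D3(BJ)/def2-SVP in the gas phase lies 20.8 kcal/mol over the calculated value.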